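`CO[C:2](C)=[C:9]=O.COC[CH:4]=[O:3]`

Look at the two aldehydes and you will find a single change: the group on C4, the carbonyl carbon, is methoxymethyl in `COCC=O` and methyl in `CC=O`. Both meet the same partner, `COC(C)=C=O`. Here is the whole step, drawn for the methoxymethyl member: `CO[C:2](C)=[C:9]=O.COC[CH:4]=[O:3]>>COC[C@@H:4]1[C@@:2](C)(OC)[C:9](=O)[O:3]1`. You can read off the changes: C2-C4 forms, C9-O3 forms, C2-C9 drops to a single bond and C4-O3 drops to a single bond. Where does the varied group sit, then? On C4 itself, an atom that gains a bond. That leaves you with two questions. What does the swap do to the barrier, and what differs at the transition state?

Take the barrier now. What follows is electronic energy at ωB97M-V/def2-TZVP on geometries from B3LYP-D3(BJ)/def2-SVP in the gas phase wherever nothing else is named, with each barrier counted from the separated molecules. In the calculation, going from the methyl member to the methoxymethyl member lowers the barrier in electronic energy above the separated molecules at ωB97M-V/def2-TZVP//B3LYP-D3(BJ)/def2-SVP in the gas phase by 1.7 kcal/mol, from 16.2 kcal/mol to 14.5 kcal/mol.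

For the transition states you need a definition: by bond order is meant the Wiberg bond order in the IAO basis, by charge the IAO charge, at B3LYP-D3(BJ)/def2-SVP. The transition state is early in both members. Begin at C4, where the group stands. The bond that forms there is C2-C4, and its neighbours C2 and C9 belong in the same question. How do the two members compare? The two members are about the same in the share of its change in bond order that C2-C4 has made, the charge on C2 and the charge on C9, all at the transition state.

Then turn to the other new bond, C9-O3. How far has it come? In the computed structures, C9-O3 has made 33% of its change in bond order at the transition state of the methoxymethyl member, while C9-O3 has made 38% of its change in bond order at the transition state of the methyl member.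

Where does the step end, once both bonds are in place? The reaction energy in electronic energy between the separate, relaxed molecules of the two sides at ωB97M-V/def2-TZVP//B3LYP-D3(BJ)/def2-SVP in the gas phase for the methyl member, -43.3 kcal/mol, is higher than that for the methoxymethyl member, -44.9 kcal/mol. You can also ask how far the effect on the barrier hangs on the method. The barrier in electronic energy above the separated molecules at B3LYP-D3(BJ)/def2-SVP in the gas phase for the methoxymethyl member, 9.7 kcal/mol, is lower than that for the methyl member, 10.8 kcal/mol.

Back now to the carbonyl group at the transition state, the two atoms of C4-O3. You find C4 with a charge of 0.20 e at the transition state of the methoxymethyl member beside C4 with a charge of 0.22 e at the transition state of the methyl member. On the oxygen, the charge on O3 at the transition state of the methyl member, -0.36 e, is more positive than that at the transition state of the methoxymethyl member, -0.40 e. Does the charge on O3 go along with the barrier here?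

In this pair the lower barrier in electronic energy above the separated molecules at ωB97M-V/def2-TZVP//B3LYP-D3(BJ)/def2-SVP in the gas phase goes with the more negative charge on O3 at the transition state.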